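`C[C:5](N)=[CH2:1].C/[N:2]=[CH:9]\C`

The ring of four atoms at the saddle point, the one in which the bonds change, holds C1, C5, N2 and C9: `C[C:5](N)=[CH2:1].C/[N:2]=[CH:9]\C>>C[N:2]1[C@@:5](C)(N)[CH2:1][C@@H:9]1C`. A class here gathers steps in which the same bonds change; in this step a carbon-carbon bond forms, a carbon-nitrogen bond forms, a carbon-carbon double bond becomes a single bond and a carbon-nitrogen double bond becomes a single bond; its fellow members are steps that start from two molecules, from a public data set, recomputed here. Membership goes by the changing bonds and by which of them share an atom, not by what else the molecules bear; the largest member has 10 non-hydrogen atoms.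

Now the partners, for my own later use. One molecule, `[CH2:1]=[C:5](C)N`, is an enamine: C5 carries a methyl group and a free amino group and is double-bonded to C1, a methylene end with two hydrogens. The other, `C/[CH:9]=[N:2]\C`, is an imine: N2 carries a methyl group, C9 carries a methyl group and one hydrogen, and the two methyl groups are drawn cis across the C9-N2 double bond. Neither molecule has a ring or a formal charge.

The pairing is crosswise. C9-C1 forms, joining the imine carbon to the methylene end, and N2-C5 forms, joining the imine nitrogen to the substituted carbon. C5-C1 drops to a single bond, and C9-N2 drops to a single bond.

What is new in the product, `C[C@H:9]1[CH2:1][C@:5](C)(N)[N:2]1C`, is an azetidine ring, four-membered, with one nitrogen and three carbons. C5 now bears a methyl group, the amino group, N2 and C1, and no hydrogen. N2 is a tertiary amine nitrogen, and C9 bears a methyl group, one hydrogen, N2 and C1. C5 and C9 are stereocentres as drawn.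

Measured from the separated molecules, the two barriers share one level, B3LYP-D3(BJ)/def2-SVP, which also gave geometries and harmonic frequencies; each gas counts as ideal, 1 atm, 298.15 K; in this class two molecules meet at the saddle point. The Gibbs free energy of activation is the electronic barrier plus the changes in zero-point energy and thermal enthalpy, plus the entropy term, which is minus the temperature times the change in entropy. This step has an electronic barrier of 44.2 kcal/mol; in free energy it stands at 58.0 kcal/mol: a correction of +13.8 kcal/mol. By itself the entropy term is +14.0 kcal/mol: two molecules that moved freely are one unit at the saddle point, and that motion is now vibration. 82 steps counted for the class: a median correction of +13.4 kcal/mol, four in five between +12.1 kcal/mol and +14.4 kcal/mol; this step's correction lies inside that range. A margin of 1.3 kcal/mol around the electronic barrier plus 13.4 kcal/mol took in at least four in five of these steps: keep it for a further step. Tried on this step: 44.2 kcal/mol and 13.4 kcal/mol add up to 57.6 kcal/mol; the calculation gives 58.0 kcal/mol: 0.4 kcal/mol off, inside the margin.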